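How high is the barrier when `CC[C:2](C)=[C:3]=O` and `[O:7]=[CH:8]C(F)F` give `CC[C@@]1(C)C(=O)O[C@H]1C(F)F`, and what does that number depend on?

C2 is the end carbon of the ketene and bears an ethyl and a methyl group, and C3 beside it carries the ketene oxygen. C8 is the aldehyde carbon, with one hydrogen and a difluoromethyl group on it, and O7 is its carbonyl oxygen. C2-C8 and C3-O7 are the new bonds; C2-C3 drops to a single bond and C8-O7 drops to a single bond. The product is a four-membered ring. As drawn, from left to right, this step is a [2+2] cycloaddition of a ketene with a carbonyl compound to a beta-lactone.

From the structures one would expect the two alkyl groups on C2 to push electron density into the ketene, and the difluoromethyl group on C8 should make that carbon a good acceptor. The forecaster thought that forming two bonds in one step would cost real distortion, but it reasoned that these substituents should bring the barrier below that of unsubstituted partners. For the overall balance, the forecaster reasoned that trading two pi bonds for two new single bonds should pay strongly, while the four-membered ring and the quaternary centre at C2 should take back part of that gain. The forecaster concluded that the net change should still be clearly downhill.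

In what follows, energies are given in electronic energy at ωB97M-V/def2-TZVP//B3LYP-D3(BJ)/def2-SVP in the gas phase, unless something else is named, and a barrier is counted from the separated molecules. For the saddle point the calculation gives a 20.5 kcal/mol barrier in electronic energy above the separated molecules at ωB97M-V/def2-TZVP//B3LYP-D3(BJ)/def2-SVP in the gas phase. The blind forecast of 26.0 kcal/mol for the barrier in electronic energy above the separated molecules at ωB97M-V/def2-TZVP//B3LYP-D3(BJ)/def2-SVP in the gas phase came out 5.5 kcal/mol too high. Across the whole step the energy balance is a -40.4 kcal/mol reaction energy in electronic energy between the separate, relaxed molecules of the two sides at ωB97M-V/def2-TZVP//B3LYP-D3(BJ)/def2-SVP in the gas phase. The blind forecast of -22.0 kcal/mol for the reaction energy in electronic energy between the separate, relaxed molecules of the two sides at ωB97M-V/def2-TZVP//B3LYP-D3(BJ)/def2-SVP in the gas phase came out 18.4 kcal/mol too high.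

The bare electronic energy is the first kind of energy among several. Zero-point energy is the vibrational energy a molecule keeps even in its lowest vibrational state. With this term the same saddle point stands at a 21.8 kcal/mol barrier in electronic energy with zero-point energy above the separated molecules at ωB97M-V/def2-TZVP//B3LYP-D3(BJ)/def2-SVP in the gas phase. Enthalpy comes next, with a 21.1 kcal/mol barrier in enthalpy above the separated molecules at ωB97M-V/def2-TZVP//B3LYP-D3(BJ)/def2-SVP in the gas phase. For free energy the harmonic treatment yields a 35.3 kcal/mol barrier in free energy (harmonic, 1 atm) above the separated molecules at ωB97M-V/def2-TZVP//B3LYP-D3(BJ)/def2-SVP in the gas phase. Treating the low modes after Grimme gives a 35.6 kcal/mol barrier in free energy (low modes after Grimme, 1 atm) above the separated molecules at ωB97M-V/def2-TZVP//B3LYP-D3(BJ)/def2-SVP in the gas phase. A change of standard state leaves a 33.4 kcal/mol barrier in free energy (harmonic, 1 M) above the separated molecules at ωB97M-V/def2-TZVP//B3LYP-D3(BJ)/def2-SVP in the gas phase and a 33.7 kcal/mol barrier in free energy (low modes after Grimme, 1 M) above the separated molecules at ωB97M-V/def2-TZVP//B3LYP-D3(BJ)/def2-SVP in the gas phase.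

So far every count began at the separated molecules. The two partners also form a complex, and that minimum is a second starting point. Counted from it, the saddle point stands at a 24.7 kcal/mol barrier in electronic energy above the complex of the two partners at ωB97M-V/def2-TZVP//B3LYP-D3(BJ)/def2-SVP in the gas phase. In free energy the same start yields a 28.0 kcal/mol barrier in free energy (harmonic, 1 M) above the complex of the two partners at ωB97M-V/def2-TZVP//B3LYP-D3(BJ)/def2-SVP in the gas phase. Counted from the complex of the two partners the barrier in electronic energy at B3LYP-D3(BJ)/def2-SVP in the gas phase is 7.3 kcal/mol higher than counted from the separated molecules. The depth of the complex is no sharp number here: in a double-zeta basis close partners borrow each other's basis functions, and that lowers both the complex and the transition state by a few kcal/mol against the separated molecules.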